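Start with the groups on the drawing, `CCC[C:3]#[N+:6][S-:1].C[C:8](C=O)=[CH2:9]>>CCC[C:3]1=[N:6][S:1][CH2:9][C@@:8]1(C)C=O`: in one molecule a propyl group sits on C3, and in the other a methyl group and a formyl group both sit on C8. As drawn, from left to right, this step is a 1,3-dipolar cycloaddition of a nitrile sulfide to an alkene.

The nitrile sulfide `CCC[C:3]#[N+:6][S-:1]` has its three working atoms in a row. C3 is triply bonded to N6, N6 carries the formal plus charge, and S1 at the end of the chain carries the formal minus charge and has no substituent of its own. Apart from N6, the propyl group is the one thing attached to C3.

The alkene `C[C:8](C=O)=[CH2:9]` has its double bond between C8 and C9, and its two ends differ. C9 is a bare methylene end with two hydrogens. C8 is the substituted end: it has no hydrogen, and it holds the methyl group and the formyl carbon. The carbon-oxygen double bond of the formyl group stands right next to the C8-C9 double bond as drawn, and it is on neither list of changing bonds.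

The ends of the row pair with the ends of the alkene, with C3 going to the substituted end and S1 going to the methylene end. Two bonds form in this step: C3-C8 and S1-C9. C3-N6 drops to a double bond, and C8-C9 drops to a single bond.

The product `CCC[C:3]1=[N:6][S:1][CH2:9][C@@:8]1(C)C=O` is a neutral five-membered ring with sulfur and nitrogen as neighbours. C3 now bears C8, C9 now bears S1, and C8 now has four carbon neighbours.

Electronic energies in the gas phase, barriers from the complex of the two partners; both levels on geometries from B3LYP-D3(BJ)/def2-SVP. At B3LYP-D3(BJ)/def2-SVP the saddle point lies 1.0 kcal/mol below the separated molecules and above the complex to which they first bind, 11.1 kcal/mol below them: the barriers here count from that complex. The depth of the complex is no sharp number here: in a double-zeta basis close partners borrow each other's basis functions, and that lowers both the complex and the transition state by a few kcal/mol against the separated molecules. The barrier of this step: 10.1 kcal/mol at B3LYP-D3(BJ)/def2-SVP; 10.7 kcal/mol at B3LYP-D3(BJ)/def2-TZVP; the move, +0.6 kcal/mol. In its class, 667 steps computed alike, the same change comes to +0.7 kcal/mol in the median and to between +0.1 kcal/mol and +1.1 kcal/mol in eight of ten: this step lies inside that span. For a next step of this class computed alike: add the class's median to the barrier at B3LYP-D3(BJ)/def2-SVP and allow for 0.6 kcal/mol: in eight of ten or more of these steps the sum lay that near the barrier at B3LYP-D3(BJ)/def2-TZVP. On this step itself 10.1 kcal/mol with the median added gives 10.8 kcal/mol, 0.1 kcal/mol from the 10.7 kcal/mol at B3LYP-D3(BJ)/def2-TZVP: within that allowance; taken as it is, the barrier at B3LYP-D3(BJ)/def2-SVP misses that at B3LYP-D3(BJ)/def2-TZVP by 0.6 kcal/mol; this step is itself among the 667 steps counted.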